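What could the forecaster see, and what was hidden from it? It had the structures, the bonds that change, the level, the medium and the question asked, and it had no number of the calculation. The step it was shown, with labels on the reacting atoms, is this: `C[Si](C)(C)C[C:2]1=[CH:6][C@@H:8](C)[C:7](=[O:1])[CH2:3]1>>C[Si](C)(C)C[C:2](/[CH:6]=[CH:8]\C)=[CH2:3].[C-:7]#[O+:1]`. As drawn, from left to right, this step is a cheletropic loss of carbon monoxide from a cyclic ketone to a diene.

What stands in the drawing? The reactant is a five-membered ring ketone. Its carbonyl carbon C7 carries O1 and is bonded to C3 and C8. C8 bears a methyl group, C2 bears the trimethylsilylmethyl group, and the drawn ring double bond joins C2 and C6. C8-C7 and C3-C7 break, and C7 leaves with O1 as carbon monoxide. C8-C6 rises to a double bond, C2-C3 rises to a double bond, and C6-C2 drops to a single bond. The open chain then holds a diene, with C3 at one end and C8 with its methyl group at the other.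

What barrier would these structures suggest? The forecaster reasoned that two strong single bonds would have to loosen before the diene and the triple bond of carbon monoxide paid anything back. It judged that the trimethylsilylmethyl group on C2 would lower the barrier only slightly. From this balance the forecaster inferred one figure for the barrier.

What shape would the saddle point have? The forecaster expected the methyl group on C8 to help that carbon carry partial positive or radical character. It expected both ring bonds to C7 to be stretched past a normal single bond, with C8-C7 the longer of the two. It pictured both bonds as long but not gone, and it also expected the products to lie only mildly above the reactant. The forecaster concluded that the saddle should sit in the central region of the path.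

How high is the climb, then? What follows is electronic energy at ωB97M-V/def2-TZVP on geometries from B3LYP-D3(BJ)/def2-SVP in the gas phase wherever nothing else is named, with each barrier counted from the reactant at its lowest located minimum. The calculation arrives at a barrier in electronic energy above the reactant at its lowest located minimum at ωB97M-V/def2-TZVP//B3LYP-D3(BJ)/def2-SVP in the gas phase that comes to 59.6 kcal/mol. The blind forecast of 45.0 kcal/mol for the barrier in electronic energy above the reactant at its lowest located minimum at ωB97M-V/def2-TZVP//B3LYP-D3(BJ)/def2-SVP in the gas phase came out 14.6 kcal/mol too low.

What does the whole step cost? The step as a whole carries a 27.7 kcal/mol reaction energy in electronic energy between the separate, relaxed molecules of the two sides at ωB97M-V/def2-TZVP//B3LYP-D3(BJ)/def2-SVP in the gas phase. At this level, the separate products lie further above the reactant than the forecaster expected.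

What sort of path connects the two sides? The path runs in one stage, and the saddle point has a single imaginary frequency of 500i cm-1. The motion in that mode divides between the two ring bonds to C7: of the stretching of the two breaking bonds in the imaginary mode, C8-C7 makes up 51%.

How long are the breaking bonds at that saddle point? On the side of the methyl-bearing carbon, the path opens with a C8-C7 distance of 1.54 Å at the reactant end of the path and comes to a C8-C7 distance of 2.11 Å at the transition state. The forecast of 2.26 Å for C8-C7 came out 0.15 Å too long, which counts as a hit. On the other side of C7, the path opens with a C3-C7 distance of 1.53 Å at the reactant end of the path and comes to a C3-C7 distance of 2.17 Å at the transition state. The forecast of 2.08 Å for C3-C7 came out 0.09 Å too short, which counts as a hit. The guess that C8-C7 would be the longer of the two does not hold, however, as C3-C7 is slightly longer.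

One question remains: where on the path does the saddle point stand? Charges are IAO charges and bond orders are Wiberg bond orders in the IAO basis, at B3LYP-D3(BJ)/def2-SVP. In the rest of the ring the optimised structure has a C8-C6 bond order of 1.39 at the transition state, a C2-C3 bond order of 1.40 and a C6-C2 bond order of 1.38. The carbon-oxygen bond shows a C7-O1 bond order of 2.21. The carbonyl carbon C7 carries a charge of 0.39 e on C7 at the reactant end of the path, and next a charge of 0.18 e on C7 at the transition state. For the two breaking bonds, the bond order of C8-C7 at the transition state, 0.40, and that of C3-C7, 0.38, are about the same. C8-C7 stands at 58% of its change in bond order at the transition state, and C3-C7 stands at 61% of its change in bond order. The two breaking bonds have made 59% of their change in bond order on average. The blind forecast that the transition state would be central holds: the transition state is central.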